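`C[S@:9](=[O:6])[C@@H:3]1C(=O)CCC[CH2:5]1`

Reading the left side as drawn: C3 carries the sulfur S9 and one hydrogen and stands next to the ring carbonyl carbon, and C5, its other ring neighbour, is a methylene carbon holding H5: `C[S@:9](=[O:6])[C@@H:3]1C(=O)CCC[CH2:5]1>>C[S:9][OH:6].O=C1CCC[CH:5]=[CH:3]1`. As drawn, from left to right, this step is a sulfoxide syn elimination. The reactant, `C[S@:9](=[O:6])[C@H:3]1[CH2:5]CCCC1=O`, is a cyclohexanone, a six-membered ring ketone with a methyl sulfoxide as its one substituent. S9 bears a methyl group and O6, drawn with a double bond to sulfur, and both S9 and C3 are drawn as stereocentres. Two molecules stand on the right. One is `C[S:9][OH:6]`, methanesulfenic acid, a chain of methyl group, S9, O6 and H5, with single bonds throughout. The other is `O=C1[CH:3]=[CH:5]CCC1`, a cyclohexenone, the ring ketone again, now with one hydrogen each on C3 and C5. H5-O6 is the one new bond. H5-C5 and C3-S9 are gone: H5 passes from C5 to O6, and S9 departs from the ring with O6 attached. C5-C3 rises to a double bond, and that double bond stands directly beside the carbonyl group. The comparison is of electronic energies in the gas phase; by reaction energy is meant the difference between the separate, relaxed molecules of the two sides; both levels are run on one set of geometries, from B3LYP-D3(BJ)/def2-SVP. From B3LYP-D3(BJ)/def2-SVP to B3LYP-D3(BJ)/def2-TZVP this step's reaction energy goes from 7.4 kcal/mol to 12.7 kcal/mol: the reaction energy shifts by +5.3 kcal/mol. In this class, with 87 steps counted, shifts run from +2.9 kcal/mol to +6.2 kcal/mol in eight cases of ten, with a median of +5.3 kcal/mol; this step, one of those counted, lies inside that span. On a further step of the class, add 5.3 kcal/mol to the value at B3LYP-D3(BJ)/def2-SVP, and the result estimates its reaction energy at B3LYP-D3(BJ)/def2-TZVP, allowing 2.4 kcal/mol, that span's farthest reach from its median; the margin is on the shift between the two levels alone, not on how accurate either level is. Worked on this step, 7.4 kcal/mol plus 5.3 kcal/mol makes 12.7 kcal/mol: the value at B3LYP-D3(BJ)/def2-TZVP, to the tenth.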